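`CS[c:4]1[cH:3]cc[c:1]([O:6][CH2:7][CH:8]=[CH2:5])[cH:10]1>>CS[C:4]1=[CH:3]C=C[C:1](=[O:6])[C@H:10]1[CH2:5][CH:8]=[CH2:7]`

`CC(=O)O[c:4]1[cH:3]cc[c:1]([O:6][CH2:7][CH:8]=[CH2:5])[cH:10]1>>CC(=O)O[C:4]1=[CH:3]C=C[C:1](=[O:6])[C@@H:10]1[CH2:5][CH:8]=[CH2:7]`

The two reactions shown share their class: either one, taken from left to right as drawn, is a Claisen-type [3,3]-sigmatropic rearrangement of an allyl vinyl or allyl aryl ether, sulfide or amine.

The single change between the two structures is the group on C4: a methylthio group, bonded through sulfur, in the methylthio member, and an acetoxy group, bonded through oxygen, in the acetoxy member. The left-hand side of each reaction is a benzene ring in which C1 carries the ether oxygen O6 and C10 stands between C1 and C4. O6 bears the allyl chain C7, C8, C5, with its double bond between C8 and C5. The right-hand side is a cyclohexadienone: C1 is the ketone carbon, and C10 carries a hydrogen and the allyl chain, attached through C5. The new bond is C10-C5, and O6-C7 is gone. C1-O6, C7-C8 and C3-C4 each rise to a double bond; C8-C5, C10-C1 and C4-C10 each drop to a single bond. On the left-hand side the changed group stands on C4, an atom whose ring bonds change, next to C10, the ring atom of the new bond. On the right-hand side it stands on C4 as well, at one end of the C3-C4 double bond and next to C10.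

The same structures, optimised at B3LYP-D3(BJ)/def2-SVP, are used for both kinds of energy, and the harmonic frequencies come from that level; neither the level nor the medium changes: each number is a reaction energy at B3LYP-D3(BJ)/def2-SVP in the gas phase; both reaction energies are defined alike: the difference between the reactant and the product, each at its lowest located minimum, with the left-hand side subtracted; lower means more negative or less positive, and a lower member is named only where the two differ by more than 1.0 kcal/mol; the conditions behind a free energy are an ideal gas at 1 atm for each molecule, and 298.15 K.

In electronic energy, 6.6 kcal/mol is computed as the reaction energy of the methylthio member, 8.3 kcal/mol as that of the acetoxy member, so that the methylthio member lies 1.7 kcal/mol lower.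

The reaction energies in free energy are 5.8 kcal/mol (the methylthio member) and 7.2 kcal/mol (the acetoxy member); the methylthio member's reaction energy is the lower of the two, by 1.4 kcal/mol.

On paper, the acetoxy member's reaction forwards and the methylthio member's backwards add up to an exchange, whose energy is the acetoxy member's reaction energy less the methylthio member's.

From electronic energy to free energy, -0.8 kcal/mol is the shift of the methylthio member's reaction energy and -1.1 kcal/mol that of the acetoxy member's; with its sign, the difference is +1.7 kcal/mol before and +1.4 kcal/mol after the change, 0.3 kcal/mol apart.

In this class, where 1,477 pairs of 1,515 reactions are counted, one reaction energy shifts by 0.7 kcal/mol and a pair's difference by 0.6 kcal/mol (median sizes); in eight pairs out of ten the difference changes by 1.2 kcal/mol at most; a lower member can be named in electronic energy in 1,083 pairs: in free energy the same member is lower in 939, the other in none, and the call is too close in 144; that count includes this pair.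

Given a further pair from this class, the difference in electronic energy serves as the estimate in free energy, to within 1.2 kcal/mol eight times out of ten; the ranking is kept in 939 of 1,083 ranked pairs; single reaction energies are shifted more, but less than twice as much: 0.7 kcal/mol against 0.6 kcal/mol in the median; the 1.2 kcal/mol reflects how the differences scatter, not how accurate the harmonic treatment is.

This pair's own difference changes by 0.3 kcal/mol between the two settings, within the rule's 1.2 kcal/mol; the ranking is the same both times: the methylthio member lies lower in electronic energy and in free energy.

How often such an estimate holds was counted on some computed cases of the class; for further cases it may hold less often.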